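`C[C:4]#[N+:1][CH2-:3].C[Si](C)(C)[C:9]#[CH:5]>>C[Si](C)(C)[C:9]1=[CH:5][CH2:3][N:1]=[C:4]1C`

`C[C:4]#[N+:1][CH2-:3].CC(C)(C)[C:9]#[CH:5]>>CC(C)(C)[C:9]1=[CH:5][CH2:3][N:1]=[C:4]1C`

The two reactions drawn here belong to one class: read from left to right, each is a 1,3-dipolar cycloaddition of a nitrile ylide to an alkyne.

Same in both: the ylide. Its chain runs from C4, which carries a methyl group, through N1 to the methylene end C3; as drawn, N1 has the plus charge and C3 the minus. The partner in each reaction is an alkyne with C9-C5 as its triple bond, and C5 bears a hydrogen. The bond changes are the same too. C4-C9 forms and C3-C5 forms, so the two ends of the ylide close onto the two alkyne carbons. No bond breaks as drawn, and C9-C5 is drawn as a double bond in the product.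

The one change is the group on C9. In the trimethylsilyl member, C9 carries a silicon atom with three methyl groups on it; in the tert-butyl member, a carbon atom with three methyl groups on it. Either way the group sits directly on a reacting atom, one that gains a bond.

Each product is a five-membered ring of one nitrogen and four carbons. Going round it: N1, C3, C5, C9, C4, then back to N1, with a double bond between C4 and N1 and the changed group still on C9.

Every barrier below is an electronic energy at B3LYP-D3(BJ)/def2-SVP; one set of geometries, from the gas phase, serves both media; a gap is called only where it is larger than 1.0 kcal/mol; either member's barrier starts from the separated molecules.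

For the trimethylsilyl member the barrier in the gas phase is 2.7 kcal/mol, for the tert-butyl member it is 6.3 kcal/mol; between the two lies a gap of 3.6 kcal/mol, the trimethylsilyl member being the lower.

The trimethylsilyl member's barrier stands at 4.3 kcal/mol and the tert-butyl member's at 8.1 kcal/mol in a conductor-like polarizable continuum model of acetonitrile; between the two lies a gap of 3.8 kcal/mol, the trimethylsilyl member being the lower.

Going from the gas phase to the conductor-like model of acetonitrile, the barrier of the trimethylsilyl member moves by +1.6 kcal/mol, that of the tert-butyl member by +1.8 kcal/mol; the tert-butyl member's barrier less the trimethylsilyl member's makes a gap of +3.6 kcal/mol before the change and of +3.8 kcal/mol after, a move of 0.2 kcal/mol.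

Across 164 counted pairs of 191 reactions in this class, 1.8 kcal/mol is the median size of a barrier's move and 0.5 kcal/mol that of a gap's; eight of ten gaps move by 0.9 kcal/mol or less; where the gap is called in the gas phase, in 113 pairs, the order holds in the conductor-like model of acetonitrile in 104, turns in none and is too close to call in 9; this pair is one of those counted.

Where a further pair of the class comes in, the gap in the gas phase stands for the gap in the conductor-like model of acetonitrile, give or take 0.9 kcal/mol in eight cases of ten; against a gap's 0.5 kcal/mol, a barrier's own median move is 1.8 kcal/mol: twice as much or more; how true the continuum model is lies outside these numbers.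

This pair's gap moves by 0.2 kcal/mol, within the allowance of 0.9 kcal/mol; the pair's order holds: the trimethylsilyl member has the lower barrier in the gas phase and in the conductor-like model of acetonitrile.

How often such an estimate holds was counted on some computed cases of the class; for further cases it may hold less often.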